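What changes in `C[N:7](N)[CH2:5]C.N[CH:3]=[O:6]>>C[N:7](N)[CH:3](N)[O:6][CH2:5]C`, and what does the barrier of this step come to when it is computed in two ways?

N7-C3 and C5-O6 are the bonds to be made, C5-N7 is the bond to be broken, and C3-O6 drops to a single bond. The steps of its class are taken from two public data sets and computed anew: those in which the same pattern of bonds between the same elements forms, breaks and changes in order.

Take the two molecules in turn. The hydrazine `C[CH2:5][N:7](C)N` has two nitrogen atoms joined by a single bond. One of them, N7, carries three groups: the other nitrogen, which is an amino group with its two hydrogens; a methyl group; and an ethyl group attached through its methylene carbon C5. The other molecule, `N[CH:3]=[O:6]`, is formamide. Its carbon C3 carries a hydrogen, an amino group and a double bond to the oxygen O6. Neither reactant bears a formal charge.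

In this step the ethyl group leaves N7 by its methylene end: C5-N7 breaks, and the new bond C5-O6 forms. N7 keeps its methyl group and the amino nitrogen, and gains C3 as its third partner through the new bond N7-C3. The carbonyl carbon C3 keeps its hydrogen and its amino group. No hydrogen changes place, and the nitrogen-nitrogen bond stays as drawn. At the saddle point N7, C3, O6 and C5 form a ring of four atoms.

What is new in the product `C[CH2:5][O:6][CH:3](N)[N:7](C)N` is a carbon, C3, with four single bonds, one of them to N7 and one to O6, and an oxygen, O6, that now bears the ethyl group.

Counted from the separated molecules: electronic energies, gas phase, geometries from B3LYP-D3(BJ)/def2-SVP throughout. -7.0 kcal/mol: by so much this step's barrier moves from B3LYP/def2-SVP, 70.5 kcal/mol, to B3LYP-D3(BJ)/def2-SVP, 63.5 kcal/mol. For that change the class's median is -5.4 kcal/mol over 121 steps computed alike; eight of ten lie between -7.3 kcal/mol and -4.1 kcal/mol; this step lies inside that span. What to allow for on a next step of this class computed alike: 1.9 kcal/mol around the barrier at B3LYP/def2-SVP with the class's median added, as in eight of ten or more of these steps. On this step itself 70.5 kcal/mol with the median added gives 65.1 kcal/mol, 1.6 kcal/mol from the 63.5 kcal/mol at B3LYP-D3(BJ)/def2-SVP: within that allowance; without the median added the miss is 7.0 kcal/mol; this step is one of the 121 steps counted.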